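Let us start with what sits where. The first partner, `N#CC[C:9](=[O:4])[CH:5]=[C:6]=[O:10]`, carries a cyanomethyl group on C9, and C9 bears the carbonyl oxygen O4. From C9 the chain runs through C5, which holds one hydrogen, to the ketene carbon C6 with its terminal oxygen O10. The second partner, `FC(F)(F)[CH:3]=[O:2]`, is an aldehyde. Its carbon C3 carries a trifluoromethyl group and a hydrogen, and it is doubly bonded to O2. The product, `N#CC[C:9]1=[CH:5][C:6](=[O:10])[O:2][C@@H:3](C(F)(F)F)[O:4]1`, is a six-membered ring with two ring oxygens.

Now we draw the bookkeeping. O4-C3 forms and C6-O2 forms. C9-C5 rises to a double bond. O4-C9 drops to a single bond, C5-C6 drops to a single bond, and C3-O2 drops to a single bond.

What would one say from the drawing alone? A forecaster reasoned that only double bonds turn into single ones here, so the path should run in one stage through one transition state. The forecaster judged C6 to be strongly electrophilic and pictured the lone pair of O2 attacking it. It reasoned that the trifluoromethyl group would make C3 a good target for O4 but would also weaken O2 as a donor. On balance the forecaster concluded that C6-O2 would change before O4-C3. The forecaster thought the ring product should be much more stable than the two partners, so it expected an easy climb out of the complex. The forecaster argued that such a process should put the transition state neither near the start nor near the end, so it expected a central one.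

Now we walk the path, and we need our conventions on the board: what follows is electronic energy at B3LYP-D3(BJ)/def2-SVP in the gas phase wherever nothing else is named, with each barrier counted from the complex of the two partners, and bond orders are Wiberg bond orders in the IAO basis and charges are IAO charges.

We look at the two contacts between the partners near the reactant end: 3% into the stretch of the path in which the bonds change, the electronic energy at B3LYP-D3(BJ)/def2-SVP in the gas phase stands at 1.9 kcal/mol above the complex of the two partners; O4-C3 is 2.27 Å long (bond order 0.11), C6-O2 is 2.49 Å long (0.04).

Where is the top? For the climb the calculation gives a barrier of 4.2 kcal/mol in electronic energy above the complex of the two partners at B3LYP-D3(BJ)/def2-SVP in the gas phase. On the same geometries the second method yields a barrier of 7.4 kcal/mol in electronic energy above the complex of the two partners at ωB97M-V/def2-TZVP//B3LYP-D3(BJ)/def2-SVP in the gas phase. On the height, the blind forecast of 11.0 kcal/mol for the barrier in electronic energy above the complex of the two partners at B3LYP-D3(BJ)/def2-SVP in the gas phase lies 6.8 kcal/mol over the calculated value.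

The transition state lies at 44% of the stretch of the path in which the bonds change. As for its place among the bond changes, the blind forecast that the transition state would be central does not hold: judged by how far the bond changes have come, the transition state is early.

Past the top we watch the same two contacts again, toward the product end: 75% into the stretch of the path in which the bonds change, the electronic energy at B3LYP-D3(BJ)/def2-SVP in the gas phase stands at 4.4 kcal/mol below the complex of the two partners; O4-C3 is 1.68 Å long (bond order 0.65), C6-O2 is 1.72 Å long (0.58).

Which of the two contacts moves ahead? O4-C3 reaches half of its change at 63% of the stretch of the path in which the bonds change, and C6-O2 reaches half of its change at 68% of that stretch. Concerning the sequence, the blind forecast that C6-O2 would change before O4-C3 along the path stays open: the calculation does not settle it.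

The forecast that the path would run in one stage holds: the path runs in one stage.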